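Look at what sits on the reacting atoms. In `[CH:6]#[N+:8][NH-:1]` the reacting atoms are a chain of three, C6, N8 and N1. C6 carries one hydrogen and is triply bonded to N8, N8 carries the formal plus charge, and N1 carries one hydrogen and the formal minus charge. Those two hydrogens are the only substituents on the chain. In the alkene `CC(C)[C:5](C)=[CH2:9]` the double bond runs between C5 and C9. C9 is a bare methylene end with two hydrogens. C5 carries no hydrogen: it bears a methyl group and an isopropyl group, and the branched carbon of the isopropyl group stands directly next to C5.

The reaction joins the two ends of the chain to the two ends of the alkene. C6-C5 forms at the substituted carbon, N1-C9 forms at the methylene end, C6-N8 drops to a double bond, and C5-C9 drops to a single bond.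

The product is `CC(C)[C@:5]1(C)[CH:6]=[N:8][NH:1][CH2:9]1`, a neutral ring of five atoms: going round from C5 you meet C6, N8, N1 and C9, and then C5 again. The methyl group and the isopropyl group both stay on C5, which now holds four different groups and is drawn with one configuration. C6 keeps its hydrogen and is the ring carbon double-bonded to N8. N1 keeps its hydrogen and sits between N8 and C9. C9 keeps its two hydrogens as the methylene of the ring. Both alkyl groups end up on the one ring carbon that lies between C6 and C9.

For this reaction's class there is a card, counted over 33 reactions that we computed ourselves; as drawn, each is a 1,3-dipolar cycloaddition of a nitrile imine to an alkene, and each has a path that joins its two ends; all of them are computed here along the path that bonds the substituted carbon of the alkene to the carbon end of the dipole, and pair a nitrile imine with a 1,1-disubstituted alkene, allene, a doubly activated cyclic alkene or a doubly activated open-chain alkene. Energies are electronic energies at ωB97M-V/def2-TZVP//B3LYP-D3(BJ)/def2-SVP in the gas phase; a barrier counts from the separated molecules. The card's median barrier is 7.8 kcal/mol, and eight of ten of its barriers lie between 3.4 kcal/mol and 11.7 kcal/mol. Tried on its own members, each left out in turn, the median of the others misses the calculated barrier by 3.2 kcal/mol on the mean; 39% of these estimates lie within two kcal/mol. For this reaction the estimate, the median of the other members, is 7.7 kcal/mol. Computed for this reaction itself, the barrier is 10.7 kcal/mol. Among the card's barriers this one lies inside the span that holds eight of ten. The estimate came out 3.0 kcal/mol too low, a miss about as large as the card's mean error of 3.2 kcal/mol. At the saddle point, C6-C5: between 2.29 Å and 2.45 Å in eight of ten of the card's reactions, 2.35 Å by the card's estimate, 2.30 Å in the calculation; N1-C9: between 2.18 Å and 2.43 Å in eight of ten of the card's reactions, 2.36 Å by the card's estimate, 2.40 Å in the calculation. By how far its bonds have changed, this is an early transition state.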